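`N#C[C:7](=[CH2:6])[CH-:8][N+:2]#[C:4]c1cccc(Cl)c1`

Which bonds have to be made and broken when C4 and C6 join in `N#C[C:7](=[CH2:6])[CH-:8][N+:2]#[C:4]c1cccc(Cl)c1>>N#C[C:7]1=[CH:8][N:2]=[C:4](c2cccc(Cl)c2)[CH2:6]1`?

The step drawn here, read from left to right, is a 1,5-electrocyclisation of a C-vinyl nitrile ylide.

One bond has to be made, C4-C6, and the drawing marks none as broken. Take the left side of the arrow. The reactant is an open chain with five atoms in a row, C6, C7, C8, N2 and C4, and it has a formal positive charge on N2 and a formal negative charge on C8. One end of the chain is C6, a methylene end with two hydrogens. The other end is C4, which carries a phenyl ring with chlorine in the meta position. Between these ends, C7 carries the cyano group and C8 carries one hydrogen. Now take the right side. The product is a neutral five-membered ring with one nitrogen atom in it. The triple bond C4-N2 drops to a double bond. C7-C6 drops to a single bond. C8-C7 rises to a double bond. In the product, C6 is a ring methylene between C4 and C7, and N2 carries no group beyond its two ring neighbours, C4 and C8.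

All energies are electronic energies in the gas phase; both levels are run on one set of geometries, from B3LYP-D3(BJ)/def2-SVP; by reaction energy is meant the difference between the reactant and the product, each at its lowest located minimum. This step's reaction energy reads -46.6 kcal/mol at B3LYP-D3(BJ)/def2-SVP and -53.6 kcal/mol at ωB97M-V/def2-TZVP; that is a shift of -7.0 kcal/mol. For this class (145 counted steps), shifts run from -9.8 kcal/mol to -7.4 kcal/mol in eight cases of ten, with a median of -8.9 kcal/mol; this step is among those counted and lies over that span. On a further step of the class, the class's rule gives that step's reaction energy at ωB97M-V/def2-TZVP as the one at B3LYP-D3(BJ)/def2-SVP less 8.9 kcal/mol, give or take 1.5 kcal/mol, as far as that span reaches from the median; that margin is on the change of level alone. For this step the rule yields -46.6 kcal/mol less 8.9 kcal/mol, that is -55.5 kcal/mol; the calculation at ωB97M-V/def2-TZVP has -53.6 kcal/mol, 1.9 kcal/mol away, outside the margin; without the median shift the two values lie 7.0 kcal/mol apart.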